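`C/[C:4](N)=[C:2](/N)[NH:7][N:8]=O`

Student: If I quote a barrier for this rearrangement, how much does the number depend on the level at which it is taken?

Tutor: Begin with the ring of atoms in which the bonds change. At the saddle point the reacting atoms C4, C2, N8 and N7 form a ring of four atoms, and every bond that matters lies in it. The whole step is `C/[C:4](N)=[C:2](/N)[NH:7][N:8]=O>>C[C:4]1(N)[C:2](N)([N:8]=O)[NH:7]1`. In the reactant `C/[C:4](N)=[C:2](/N)[NH:7][N:8]=O` the carbon C2 is joined to C4 by a double bond and carries N7, and N7 in turn carries the nitroso nitrogen N8. In the product `C[C:4]1(N)[C:2](N)([N:8]=O)[NH:7]1` the nitroso group stands on C2. Reading the two structures side by side gives the list of changes. N7-N8 breaks. C2-N8 forms, so the nitroso group has passed from nitrogen to carbon. N7-C4 forms, and with it a three-membered ring of carbon, carbon and nitrogen closes in the product. C2-C4 drops to a single bond.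

Two bonds form and one breaks, then, within a small ring. How high is the saddle point above the reactant? And how does that height differ among the levels at hand? One convention comes ahead of any energy: barriers are counted from the minimum at the reactant end of the path; unless something else is named they are given in electronic energy, in the gas phase, at B3LYP-D3(BJ)/def2-SVP. That is also the level at which the saddle point and the minima on both sides were optimised; the other levels are single points on those structures.

Take the shifts ahead of the heights. The dispersion term is one thing to ask about: at B3LYP-D3(BJ)/def2-SVP, in electronic energy, the D3(BJ) dispersion term moves the barrier, counted from the minimum at the reactant end of the path, by 0.9 kcal/mol, which counts as about the same. Next comes the change of level: in electronic energy in the gas phase, the change from B3LYP-D3(BJ)/def2-SVP to ωB97M-V/def2-TZVP//B3LYP-D3(BJ)/def2-SVP moves the barrier, counted from the minimum at the reactant end of the path, by 0.1 kcal/mol, which counts as about the same.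

Now the heights themselves: with the saddle point and the minima on both sides kept as optimised at B3LYP-D3(BJ)/def2-SVP, the barrier in electronic energy above the minimum at the reactant end of the path in the gas phase comes to 47.1 kcal/mol at B3LYP-D3(BJ)/def2-SVP, 48.0 kcal/mol at B3LYP/def2-SVP and 47.2 kcal/mol at ωB97M-V/def2-TZVP.

What does the step cost or return between its two minima? At the geometry's own level the calculation finds a reaction energy of 18.9 kcal/mol in electronic energy between the minima at the two ends of the path at B3LYP-D3(BJ)/def2-SVP in the gas phase. With the dispersion term left out there is a reaction energy of 19.1 kcal/mol in electronic energy between the minima at the two ends of the path at B3LYP/def2-SVP//B3LYP-D3(BJ)/def2-SVP in the gas phase. The third level yields a reaction energy of 13.6 kcal/mol in electronic energy between the minima at the two ends of the path at ωB97M-V/def2-TZVP//B3LYP-D3(BJ)/def2-SVP in the gas phase.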